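`Cl[C:6]#[N+:7][O-:3].CC(=O)[C:2]1=[CH:5]C(=O)C=CC1=O`

Two bonds have to be made, C6-C5 and O3-C2, and in the same step C6-N7 drops to a double bond and C5-C2 drops to a single bond. The partner that supplies C6 is `Cl[C:6]#[N+:7][O-:3]`, a short chain of four heavy atoms with no hydrogen. Chlorine sits on C6, C6 is triply bonded to N7, and O3 is singly bonded to N7; N7 carries a formal positive charge and O3 a formal negative charge. The partner that supplies C2 and C5 is `CC(=O)[C:2]1=[CH:5]C(=O)C=CC1=O`, a benzoquinone with an acetyl group on the ring. Its six-membered carbocycle holds two ketone carbonyl groups opposite each other and two carbon-carbon double bonds. C2 and C5 are the two carbons of the substituted ring double bond. C2 bears the acetyl group and is bonded to one ring carbonyl carbon; C5 bears a hydrogen and is bonded to the other ring carbonyl carbon. The second ring double bond stands between the two carbonyl groups on the opposite side of the ring and carries only hydrogens.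

The product is `CC(=O)[C@@:2]12C(=O)C=CC(=O)[C@@H:5]1[C:6](Cl)=[N:7][O:3]2`, a bicycle in which an isoxazoline ring is fused to the six-membered ring. The five-membered ring holds C2, C5, C6, N7 and O3, and the two rings share C2 and C5. The chlorine stays on C6, outside the new ring. The acetyl group ends up on C2, now a quaternary carbon bonded to O3, C5, the acetyl carbon and a ring carbonyl carbon. C5 keeps its hydrogen and has C2, C6 and the other ring carbonyl carbon as neighbours. Both C2 and C5 are stereocentres in the product as drawn. The two ring carbonyl groups and the ring double bond between them appear in the product as they stand in the quinone.

As drawn, this reaction is a 1,3-dipolar cycloaddition of a nitrile oxide to an alkene; a card of that class is counted over 54 such reactions that we have computed ourselves, each with a path that joins its two ends; all of them pair a nitrile oxide with a doubly activated cyclic alkene. A barrier counts from the separated molecules; all energies are electronic, at ωB97M-V/def2-TZVP//B3LYP-D3(BJ)/def2-SVP in the gas phase. Eight of ten barriers of the card lie between 5.1 kcal/mol and 12.6 kcal/mol; the median is 7.4 kcal/mol. As an estimate for a member left out, the median of the others has a mean absolute error of 2.3 kcal/mol; for 56% of the members it lies within two kcal/mol. Made without this reaction, the estimate is 7.5 kcal/mol. The calculation gives a barrier of 2.2 kcal/mol. That lies under the lower end of the span of the card's middle eight tenths. The estimate is 5.3 kcal/mol too high; this miss is larger than the card's mean error, 2.3 kcal/mol. At the saddle point, for C6-C5 eight of ten of the card's reactions have 2.11 Å to 2.24 Å, the card estimates 2.16 Å, and the calculation gives 2.20 Å; for O3-C2 eight of ten of the card's reactions have 2.20 Å to 2.38 Å, the card estimates 2.29 Å, and the calculation gives 2.40 Å. The saddle point is early, judged by how far the bond changes have come.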